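`O[C@@H]1[C@H]2C=[CH:5][C@@H:4]1[O:13]2>>O[C@@H]1[C@@H](C=[CH2:5])[O+:13]=[C-:4]1` is the first reaction and `C[C@@H:8]1O[C:7](N)=[CH:2][C:9]1=[O:12]>>C[C@@H:8]1O[C@@:7]1(N)[CH:2]=[C:9]=[O:12]` is the second reaction. How do the barriers of the two stand to each other, the hydrogen shift that opens the oxygen-bridged bicycle against the ring contraction that turns the amino ring ketone into an epoxide with a ketene arm, in electronic energy and then in free energy?

The first reaction starts from a bicycle with a skeleton of five carbons and one oxygen. Three bridges join two bridgehead carbons: a two-carbon alkene bridge, a one-carbon bridge that bears a hydroxyl group, and a one-atom oxygen bridge. Read as rings, the hydroxyl-bearing carbon, the two bridgeheads and the oxygen make a four-membered ring, and the alkene bridge closes a five-membered ring with either of the one-atom bridges. C4 is one bridgehead. It holds H4, the bridge oxygen O13, the alkene carbon C5 and the hydroxyl-bearing carbon. C5 has one hydrogen of its own at the start. Now the changes: C4-C5 breaks, C4-H4 breaks, C5-H4 forms. That is two bonds broken and one made. C4-O13 rises to a double bond in the drawing. The alkene bridge is cut at one end and stays on the other bridgehead as a vinyl group, with C5 as its terminal methylene carbon. The five-membered rings are gone; the four-membered ring stays. C4 ends up bare of hydrogen, and the drawing gives it a negative formal charge and O13 a positive one. At the saddle point C4, C5 and H4 make a ring of three, and O13 stands outside it.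

The second reaction starts from a single five-membered ring with one oxygen in it. Going round: C8, which bears a methyl group and a hydrogen; the ring oxygen; C7, which bears an amino group; C2, with one hydrogen; C9, the ketone carbon, with O12 on it. C7 and C2 share the double bond of the ring, next door to the ketone. The changes: C8-C9 breaks and C8-C7 forms. C8 swaps one ring carbon for another as its partner. C7-C2 drops to a single bond and C9-C2 rises to a double bond. O12 is drawn doubly bonded to C9 on both sides of the arrow. What comes out is a three-membered ring of two carbons and the old ring oxygen, an epoxide, with a ketene arm hanging from it. C7 carries the amino group and the arm, C8 keeps its methyl group, and C2, C9 and O12 are the ketene. At the saddle point C8, C7, C2 and C9 make a ring of four, and O12 stands outside it.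

Alike, off the drawings: each starts as a ring compound with an oxygen in the ring, each cuts a carbon-carbon bond of a ring, and each ends as an oxygen-containing ring that bears an unsaturated arm made from former ring atoms. Not alike: a new carbon-carbon bond appears in the ring contraction and none in the bicycle's opening; formal charges are drawn in the vinyl product and none in the epoxide. Further: a bicycle against a single ring, a hydroxyl group against amino, methyl and ketone groups, a vinyl arm against a ketene arm, a hydrogen as the migrating atom against a carbon. Sorted by what goes in, what moves and what comes out, in the first reaction a hydrogen is among the atoms whose bonds form or break, in the second reaction none is; both start from one molecule and end as one.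

Each barrier is counted from the minimum at the reactant end of the path; all stand at ωB97M-V/def2-TZVP on geometries from B3LYP-D3(BJ)/def2-SVP in the gas phase. Temperature 298.15 K; zero-point and thermal terms from a frequency calculation at B3LYP-D3(BJ)/def2-SVP. The barrier of the first reaction, kind by kind, in kcal/mol: 77.2 (electronic energy), 72.7 (with zero-point energy), 73.1 (enthalpy), 72.3 (free energy, harmonic, 1 atm), 72.3 (free energy, low modes after Grimme, 1 M). The second reaction's barrier in kcal/mol: electronic energy 76.6; with zero-point energy 73.8; enthalpy 73.9; free energy (harmonic, 1 atm) 73.7; free energy (low modes after Grimme, 1 M) 73.7. A move of the standard state from 1 atm to 1 M changes neither free-energy barrier: one species goes in and one saddle point comes out in each reaction. The low modes' treatment after Grimme moves the first reaction's barrier by 0.0 and the second's by 0.0 kcal/mol in the last step, apart from the standard state.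

Hydrogen shift in one, carbon shift in the other: adding zero-point energy moves the first reaction's barrier by -4.5 and the second reaction's by -2.8 kcal/mol: the first reaction's step is the lower by 1.7 kcal/mol. Bonds to hydrogen, counted off the drawings: the bicycle has six (hydroxyl, hydroxyl-bearing carbon, two bridgeheads, two alkene carbons), the ring ketone has seven (three in the methyl group, one on the methyl-bearing ring carbon, two in the amino group, one on the alkene carbon). C4-H4 breaks, C5-H4 forms, and the first reaction has six modes above 2,500 cm-1 in the reactant and five at the saddle point; the second has seven and seven; in both the first count equals the number of bonds to hydrogen atoms. H4 is the hydrogen that changes partners, C4 for C5; of the two zero-point steps the modes above 2,500 cm-1 give -4.6 in the first reaction and -0.3 kcal/mol in the second, 4.3 kcal/mol apart, the lower in the first reaction; all other modes together give +0.1 in the first and -2.5 kcal/mol in the second. For the hydrogen shift against the carbon shift, as in 79 of 100 pairs of this kind, the reaction with a hydrogen among the atoms whose bonds form or break has the lower zero-point step. The modes above 2,500 cm-1 are the stretches of the bonds to hydrogen; in the first reaction the hydrogen whose bond breaks has no such stretch at the saddle point, and that stretch's zero-point energy comes off the barrier. Carbon C4 hands H4 to carbon C5, and the first reaction's zero-point step, -4.5 kcal/mol, lies between the first and the last tenth of the 830 reactions from one molecule, where a hydrogen goes from carbon to carbon: median -3.7, first and last tenth -5.2 and -2.7 kcal/mol. In the ring contraction C8, C7, C2 and C9 are the four atoms of the ring at the saddle point: -2.8 kcal/mol is the second reaction's zero-point step; the 2,894 reactions from one molecule with no hydrogen among the atoms whose bonds form or break, whose changing bonds close a ring of four, have a median of -1.9, with the first tenth at -3.3 and the last at -0.8 kcal/mol: it lies between the two tenths. With the bridged bicycle and the amino ring ketone side by side, in electronic energy the two barriers lie within 1.0 kcal/mol of each other; in free energy (low modes after Grimme, 1 M) the second reaction's is the higher by 1.4 kcal/mol.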